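Both reactants, `[H]/N=[C:4](/C)[CH2:1]/[C:6](C)=[N:9]/O` and `[H]/N=[C:4](/C)[CH2:1]/[C:6](=[N:9]/O)C(=C)C`, carry a methylene carbon, C1, between C4, the carbon of an imine group, and C6, the carbon of an oxime group whose nitrogen is N9. As drawn, C4-N9 forms and C1-C4 breaks in the same step, while C1-C6 rises to a double bond and C6-N9 drops to a single bond. The reacting atoms form a ring of four atoms at the transition state of each member. The two members differ on C6 alone: it bears a methyl group in one and an isopropenyl group in the other. C6 keeps all its neighbours, and its bonds to C1 and N9 change order. The isopropenyl group places a carbon-carbon double bond directly on C6.

From the structures one would expect the methyl group to do little for the barrier. The forecaster reasoned that the isopropenyl double bond would conjugate with the oxime double bond in the reactant and with the new terminal alkene in the product. The forecaster pictured the C1-C6-N9 unit at the transition state as delocalized. It expected the isopropenyl group to extend that delocalized system. It argued that this extra conjugation should stabilise the transition state more than the closed-shell ends. The forecaster concluded that the isopropenyl member would have the lower barrier, and it expected a moderate gap.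

What follows is electronic energy at ωB97M-V/def2-TZVP on geometries from B3LYP-D3(BJ)/def2-SVP in the gas phase wherever nothing else is named, with each barrier counted from the minimum at the reactant end of the path. The blind forecast that the isopropenyl member would have the lower barrier holds: the barrier in electronic energy above the minimum at the reactant end of the path at ωB97M-V/def2-TZVP//B3LYP-D3(BJ)/def2-SVP in the gas phase for the isopropenyl member, 67.3 kcal/mol, is lower than that for the methyl member, 72.2 kcal/mol. On the size of the gap, the blind forecast of 2.0 kcal/mol for the gap by which the isopropenyl member would lie below the other, both barriers taken in electronic energy above the minimum at the reactant end of the path at ωB97M-V/def2-TZVP//B3LYP-D3(BJ)/def2-SVP in the gas phase, came out 2.9 kcal/mol too small. Stated from one member to the other, the barrier in electronic energy above the minimum at the reactant end of the path at ωB97M-V/def2-TZVP//B3LYP-D3(BJ)/def2-SVP in the gas phase of the isopropenyl member lies 4.9 kcal/mol below that of the methyl member.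

The two transition states can now be set side by side. By bond order is meant the Wiberg bond order in the IAO basis, by charge the IAO charge, at B3LYP-D3(BJ)/def2-SVP. For the new bond at N9, C4-N9 at the transition state of the methyl member, 1.75 Å, and N9-C4 at the transition state of the isopropenyl member, 1.75 Å, are about the same. For the breaking bond at C1, C4-C1 at the transition state of the isopropenyl member, 2.04 Å, is shorter than C1-C4 at the transition state of the methyl member, 2.10 Å. Within each member, at the transition state of the methyl member, C1-C4 and C4-N9 are about equally far along, and at the transition state of the isopropenyl member, N9-C4 and C4-C1 are about equally far along. Along the path, the transition state is central in both members.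

The charges on the reacting atoms come next. The charge on C4 at the transition state of the methyl member, 0.25 e, and that at the transition state of the isopropenyl member, 0.25 e, are about the same, and the charge on N9 at the transition state of the methyl member, -0.02 e, and that at the transition state of the isopropenyl member, -0.03 e, are about the same. At the methylene carbon, the charge on C1 at the transition state of the methyl member, -0.43 e, is more negative than that at the transition state of the isopropenyl member, -0.39 e.

For the step as a whole, the reaction energy in electronic energy between the minima at the two ends of the path at ωB97M-V/def2-TZVP//B3LYP-D3(BJ)/def2-SVP in the gas phase for the methyl member, 13.8 kcal/mol, is higher than that for the isopropenyl member, 9.6 kcal/mol. The method used for the geometries supplies a second pair of barriers. It gives a barrier for the methyl member of 67.9 kcal/mol in electronic energy above the minimum at the reactant end of the path at B3LYP-D3(BJ)/def2-SVP in the gas phase. Beside that stands a barrier for the isopropenyl member of 63.4 kcal/mol in electronic energy above the minimum at the reactant end of the path at B3LYP-D3(BJ)/def2-SVP in the gas phase.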